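`[O:6]=[CH2:8].C/N=[C:5](\[CH3:3])[CH2:7]C`

The ring of six atoms in which the bonds change, running C5, C3, H3, O6, C8 and C7, exists at the saddle point of `[O:6]=[CH2:8].C/N=[C:5](\[CH3:3])[CH2:7]C>>CN=[C:5]=[CH2:3].C[CH2:7][CH2:8][OH:6]`. The steps of one class all share one pattern of changing bonds between the same elements; in this step a carbon-carbon bond forms, a hydrogen-oxygen bond forms, a carbon-carbon bond breaks, a carbon-hydrogen bond breaks, a carbon-carbon single bond becomes a double bond and a carbon-oxygen double bond becomes a single bond; the members are steps that start from two molecules, taken from a public data set and computed anew. For the class it counts which bonds change and which of them share an atom, nothing else in the molecules; no member has more than 10 non-hydrogen atoms. One partner is formaldehyde, whose C8 carries two hydrogens and a double bond to O6. The other is an imine: C5 is doubly bonded to a nitrogen that carries a methyl group, and C5 also carries two carbon groups. One of these is the methyl group of C3, which holds H3 and two further hydrogens. The other is an ethyl group attached through its methylene carbon C7, which carries a terminal methyl group and two hydrogens. Two bonds break: C7-C5, the link between the ethyl group and the imine carbon, and H3-C3, on the methyl group. Two bonds form: C8-C7 joins the ethyl group to the formaldehyde carbon, and O6-H3 gives the oxygen the hydrogen taken from C3. In the same step C3-C5 rises to a double bond and C8-O6 drops to a single bond. In the ketenimine `[CH2:3]=[C:5]=NC`, C5 now bears only its double bonds to nitrogen and to C3, and C3 is a methylene end. In the alcohol `C[CH2:7][CH2:8][OH:6]`, C8 bears C7 and a single bond to O6, and O6 carries the former H3. One level throughout, B3LYP-D3(BJ)/def2-SVP, geometries and harmonic frequencies included; 298.15 K, ideal gases at 1 atm each; in this class two molecules meet at the saddle point; each barrier is taken from the separated molecules. To reach a free energy of activation the electronic barrier is corrected for zero-point energy, for thermal enthalpy and, through minus the temperature times its change, for entropy. For this step the calculation gives 79.6 kcal/mol in electronic energy and 89.6 kcal/mol in free energy: its correction is +10.0 kcal/mol. Taken alone the entropy term amounts to +11.1 kcal/mol; joining two freely moving molecules into one unit at the saddle point trades translation and rotation for vibration. +10.3 kcal/mol is the median correction over 48 of the class's steps, and +8.5 kcal/mol to +12.5 kcal/mol holds four in five of them; the step told here lies inside that range. On a further step of the class add 10.3 kcal/mol to the electronic barrier and keep a margin of 2.2 kcal/mol: that held in at least four of five counted steps. Tried on this step: 79.6 kcal/mol and 10.3 kcal/mol add up to 89.9 kcal/mol; the calculation gives 89.6 kcal/mol: 0.3 kcal/mol off, inside the margin. With the geometries unchanged, a better level, ωB97M-V/def2-TZVP, gives this step an electronic barrier of 88.5 kcal/mol.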